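Which bonds change in the step below, and what barrier does the calculation give for it? In `c1ccc([N+:8](=[CH2:3])[O-:1])cc1.C[CH:2]=[CH2:6]>>C[C@@H:2]1[O:1][N:8](c2ccccc2)[CH2:3][CH2:6]1`, a phenyl ring sits on N8, which carries a formal positive charge and is bonded to O1, with its formal negative charge, and doubly to the methylene carbon C3; on the alkene, a methyl group and one hydrogen sit on C2, and C6 is a methylene end. The step drawn here, read from left to right, is a 1,3-dipolar cycloaddition of a nitrone to an alkene. Two bonds form: C3-C6 joins the methylene carbon of the nitrone to the methylene end of the alkene, and O1-C2 joins the oxygen to the carbon that bears the methyl group. C3-N8 drops to a single bond, and C6-C2 drops to a single bond. The formal charges on N8 and O1 are gone in the product, where C2 is a stereocentre, drawn with one configuration. At the transition state the reacting atoms form a ring of five atoms, and its shape is endo, with the methyl group as the reference. A solvent model enters by single points alone, on the geometries optimised in the gas phase; as its zero a barrier has the separated molecules; all barriers rest on electronic energies from B3LYP-D3(BJ)/def2-SVP. This step's barrier is 4.5 kcal/mol in the gas phase and 5.7 kcal/mol in a conductor-like polarizable continuum model of toluene, a shift of +1.2 kcal/mol with the change of medium. Across the 489 steps counted in this class, this change of medium moves the barrier by +1.6 kcal/mol in the median; +0.9 kcal/mol to +2.4 kcal/mol covers eight of ten steps; this step, itself counted, lies within that span. Should a further step of the class come up, add 1.6 kcal/mol to its barrier in the gas phase to estimate the one in the conductor-like model of toluene; that estimate has a margin of 0.8 kcal/mol (so far does the span reach from its median); no error of a continuum model is in that margin, only the spread of the shift. Carried out on this step, the rule gives 4.5 kcal/mol plus 1.6 kcal/mol, that is 6.1 kcal/mol, beside 5.7 kcal/mol computed in the conductor-like model of toluene, and that leaves 0.4 kcal/mol, inside the margin; without the 1.6 kcal/mol of the rule the gap is 1.2 kcal/mol.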